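Here is the problem as it is set. Dihydrogen adds to a formamide carbonyl group: `C/C=C(/C)N[CH:8]=[O:3].[H][H]>>C/C=C(/C)N[CH2:8][OH:3]`. Find how high the barrier is and what the reaction energy comes to. The convention is fixed beforehand: what follows is electronic energy at B3LYP-D3/TZVP in the gas phase wherever nothing else is named, with each barrier counted from the separate reactants, each as the data set optimised it on its own. The RGD1 data set gives the energies, at B3LYP-D3/TZVP; ours, on the set's geometries, are the bond orders and charges, at B3LYP-D3(BJ)/def2-SVP; the set assigned the saddle point to this reaction with a trained classifier, and it reports no path followed from it at a DFT level.

Now the solution, and you begin with the drawings alone. What do you have? One reactant is `C/C=C(/C)NC=O`, a formyl group on a nitrogen atom that also carries a butenyl group. The other reactant is `[H][H]`. The product is one molecule, `C/C=C(/C)NCO`.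

Which bonds change? Read the labels. C8-Ha forms. O3-Hb forms. Hb-Ha breaks. C8-O3 drops to a single bond. Count the reacting atoms and you find four, C8, O3, Hb and Ha, so they make a ring of four atoms at the saddle point.

How high would you put the barrier from the structures alone? The forecaster reasoned that a four-membered arrangement should overlap poorly. It reasoned that the nitrogen lone pair feeds into the carbonyl group, so that C8 should take up a hydride-like Ha less readily than an aldehyde carbon would. The forecaster thought the alkene on nitrogen would change this only weakly. A barrier somewhat above that of a plain aldehyde was therefore expected.

For this case the calculation gives a 67.0 kcal/mol barrier in electronic energy at B3LYP-D3/TZVP in the gas phase (above the separate reactants, each as the data set optimised it on its own). On the barrier: the blind forecast of 68.0 kcal/mol for the barrier in electronic energy at B3LYP-D3/TZVP in the gas phase (above the separate reactants, each as the data set optimised it on its own) came out 1.0 kcal/mol too high, which counts as a hit.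

What does the saddle point look like? The forecaster argued that the carbonyl dipole would polarise dihydrogen only weakly, so that Hb-Ha should be stretched but not broken. It reasoned that the oxygen should be the more basic site, so that O3-Hb was expected to be further along than C8-Ha. The geometry from the calculation shows lengths of 2.07 Å for C8-Ha and 1.07 Å for O3-Hb and 1.36 Å for Hb-Ha at the transition state. On the oxygen-hydrogen distance: the forecast of 1.30 Å for O3-Hb came out 0.23 Å too long. On the hydrogen-hydrogen distance: the forecast of 1.05 Å for Hb-Ha came out 0.31 Å too short.

How far has each bond come? You need a definition before you read such numbers: the bond orders are of Wiberg's kind, in the IAO basis and the charges are IAO charges, at B3LYP-D3(BJ)/def2-SVP on the data set's geometries. On the two new bonds: C8-Ha has made 24% of its change in bond order at the transition state, and O3-Hb has made 64% of its change in bond order. For the bond of dihydrogen, Hb-Ha has made 74% of its change in bond order. The carbonyl bond has a bond order of 1.22 for C8-O3. Comparing the two new bonds, at the transition state, O3-Hb is further along than C8-Ha.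

Where does the charge sit in the ring? The calculation puts a charge of -0.50 e on Ha at the transition state and a charge of 0.31 e on Hb. Dihydrogen is thus more strongly polarised than the forecaster expected. The carbonyl atoms carry a charge of -0.50 e on O3 and a charge of 0.30 e on C8.

One question of the problem is left, the balance between the two sides. The calculation gives a reaction energy in electronic energy at B3LYP-D3/TZVP in the gas phase (between the molecules of the two sides, each as the data set optimised it on its own) that comes to -6.3 kcal/mol. For the way back it gives a reverse barrier of 73.3 kcal/mol in electronic energy at B3LYP-D3/TZVP in the gas phase (above the product as the data set optimised it on its own).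

The answer: a barrier of 67.0 kcal/mol in electronic energy at B3LYP-D3/TZVP in the gas phase (above the separate reactants, each as the data set optimised it on its own); a reaction energy of -6.3 kcal/mol in electronic energy at B3LYP-D3/TZVP in the gas phase (between the molecules of the two sides, each as the data set optimised it on its own).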